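`C/[CH:6]=[N:9]\[NH:5]O`

In the drawn reactant a hydroxyl group and H5 both sit on N5, N5 is joined to N9, and N9 is doubly bonded to C6, which carries a methyl group and one hydrogen. The step as drawn is `C/[CH:6]=[N:9]\[NH:5]O>>[H]/[O+]=[N:5]/[NH:9][CH-:6]C`. N9-H5 forms, N5-H5 breaks, and C6-N9 drops to a single bond. In the drawn product the oxygen bears a formal positive charge and is doubly bonded to N5, while C6 bears a formal negative charge.

From the structures one would expect a single three-centre transition state with H5 bridging N5 and N9. The forecaster reasoned that a direct shift between adjacent nitrogens should carry the barrier typical of an unassisted hydrogen shift. The product was expected to be considerably less stable than the reactant, with positive character on oxygen and negative character spread over N9 and C6 (the forecaster was mistaken about N9: resonance shares the negative charge between C6 and N5). The forecaster concluded that this penalty should add to the barrier. A step that climbs in energy should have its transition state displaced toward the product, so it would be late. The forecaster expected N5-H5 to change before N9-H5. The shift of the pi electrons was expected to accompany the hydrogen with no plateau, so the path should run in one stage.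

The calculation can now be followed along the path. Barriers are counted from the minimum at the reactant end of the path; unless something else is named they are given in electronic energy, in the gas phase, at B3LYP-D3(BJ)/def2-SVP. Charges are IAO charges and bond orders are Wiberg bond orders in the IAO basis. The atoms to watch are H5, N5 and N9: 17% into the stretch of the path in which the bonds change, the electronic energy at B3LYP-D3(BJ)/def2-SVP in the gas phase stands at 40.2 kcal/mol above the minimum at the reactant end of the path; N9-H5 is 1.41 Å long (bond order 0.12), N5-H5 is 1.10 Å long (0.76).

Where does the transition state lie? The transition state lies at 65% of the stretch of the path in which the bonds change. That saddle point carries a barrier in electronic energy above the minimum at the reactant end of the path at B3LYP-D3(BJ)/def2-SVP in the gas phase that comes to 64.5 kcal/mol. Beside it stands a barrier in electronic energy above the minimum at the reactant end of the path at ωB97M-V/def2-TZVP//B3LYP-D3(BJ)/def2-SVP in the gas phase that comes to 66.5 kcal/mol. For the height of this barrier, the blind forecast of 55.0 kcal/mol for the barrier in electronic energy above the minimum at the reactant end of the path at B3LYP-D3(BJ)/def2-SVP in the gas phase lies 9.5 kcal/mol under the calculated value. The blind forecast that the transition state would be late holds: judged by how far the bond changes have come, the transition state is late.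

Do N5-H5 and N9-H5 change together or one after the other? N5-H5 is half changed at 50% of the stretch of the path in which the bonds change, and N9-H5 is half changed at 53% of that stretch. The blind forecast that N5-H5 would change before N9-H5 along the path stays open: the calculation does not settle it. Over the whole profile, the forecast that the path would run in one stage holds: the path runs in one stage.

The bonds to H5 come up once more: 91% into the stretch of the path in which the bonds change, the electronic energy at B3LYP-D3(BJ)/def2-SVP in the gas phase stands at 58.3 kcal/mol above the minimum at the reactant end of the path; N9-H5 is 1.06 Å long (bond order 0.76), N5-H5 is 1.58 Å long (0.10). At 91% of that stretch the path is not yet at its end: the energy there lies 45.5 kcal/mol above the minimum at the product end of the path. The calculation finds a reaction energy of 12.8 kcal/mol in electronic energy between the minima at the two ends of the path at B3LYP-D3(BJ)/def2-SVP in the gas phase.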